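`C/N=[CH:4]\[C:6](=[O:9])[NH:7]O`

Three bonds have to be made or broken, N7-C4, C6-C4 and N7-C6, in the reaction `C/N=[CH:4]\[C:6](=[O:9])[NH:7]O>>[O+:9]#[C-:6].C/N=[CH:4]\[NH:7]O`. What changes in this step is this: a carbon-nitrogen bond forms, a carbon-carbon bond breaks, a carbon-nitrogen bond breaks and a carbon-oxygen double bond becomes a triple bond; the class of this step holds steps that start from one molecule, taken from a public data set and computed anew, that share one pattern of such changes with it. Of a structure only the changing bonds, and which of them have an atom in common, decide on membership; 10 non-hydrogen atoms is the largest member's size. The reactant is one open-chain molecule with seven non-hydrogen atoms and no ring as drawn. A methyl group stands on an imine nitrogen, and the double bond of that nitrogen runs to C4. C4 carries one hydrogen and is bonded to the carbonyl carbon C6. C6 bears O9 as its carbonyl oxygen and is also bonded to N7, which carries one hydrogen and a hydroxyl group. Both bonds that break end at C6: C6-C4 breaks and N7-C6 breaks. The bond that forms, N7-C4, joins the other two ends, C4 and N7. At the saddle point C4, C6 and N7 form a three-membered ring, and O9 lies outside it. The seven non-hydrogen atoms divide between two molecules, two of them in carbon monoxide and five in the other product. Carbon monoxide is drawn with a triple bond between C6 and O9, a formal negative charge on C6 and a formal positive charge on O9. In the other product, the new N7-C4 bond joins the imine carbon C4 directly to the nitrogen that bears the hydroxyl group. In this class one molecule passes through the saddle point; its barriers here are measured from the minimum at the reactant end of the path, at B3LYP-D3(BJ)/def2-SVP, on that level's own geometries and harmonic frequencies, the gas ideal at 1 atm, 298.15 K. To reach a free energy of activation the electronic barrier is corrected for zero-point energy, for thermal enthalpy and, through minus the temperature times its change, for entropy. This step's barrier goes from 74.4 kcal/mol in electronic energy to 74.9 kcal/mol in free energy: by +0.5 kcal/mol. Among 61 steps of this class the correction runs from -3.4 kcal/mol to -1.4 kcal/mol in four cases of five, with -2.4 kcal/mol as its median; the step told here lies over that range. The rule to carry over: electronic barrier less 2.4 kcal/mol gives the barrier in free energy, within 1.0 kcal/mol for at least four in five counted steps. For this step the median correction gives 72.0 kcal/mol, the computed barrier 74.9 kcal/mol: a gap of 2.9 kcal/mol, outside the margin.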